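`c1ccc(O/[C:5]([CH3:6])=[CH:8]/[CH:4]=[O:2])cc1`

H6-O2 has to form and H6-C6 has to break in this step: `c1ccc(O/[C:5]([CH3:6])=[CH:8]/[CH:4]=[O:2])cc1>>c1ccc(O[C:5](=[CH2:6])/[CH:8]=[CH:4]\[OH:2])cc1`.

The step drawn here, read from left to right, is a [1,5] sigmatropic shift of hydrogen from a methyl group, cis to the carbonyl group, to the oxygen of an enone or enal, giving a dienol.

Reading the left side for myself: C6 is the methyl carbon, and it hangs on C5. C5 also carries the phenoxy group, which is drawn alike on both sides. C5 is double-bonded to C8, C8 is joined to C4, and C4 is the aldehyde carbon, with O2 as its carbonyl oxygen. So the chain runs C6, C5, C8, C4, O2, and H6 has to get from one end of that chain to the other.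

Now the right side. The former H6 sits on O2, which makes O2 the oxygen of a hydroxyl group on C4. C6 is a terminal methylene carbon. Going through the drawn bonds one at a time: C6-C5 rises to a double bond, C5-C8 drops to a single bond, C8-C4 rises to a double bond, and C4-O2 drops to a single bond.

Before any numbers, the conventions. What follows is electronic energy at B3LYP-D3(BJ)/def2-SVP in the gas phase, with each barrier counted from the minimum at the reactant end of the path, wherever nothing else is named. The charges are IAO charges and the bond orders are of Wiberg's kind, in the IAO basis.

The two bonds to watch along the path are H6-O2 and H6-C6. At 4% of the stretch of the path in which the bonds change, the electronic energy at B3LYP-D3(BJ)/def2-SVP in the gas phase is 8.4 kcal/mol above the minimum at the reactant end of the path, with H6-O2 at 1.90 Å (bond order 0.04), H6-C6 at 1.10 Å (0.88).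

Where does the transition state lie for H6 on its way from C6 to O2?

The transition state is reached at 47% of the stretch of the path in which the bonds change.

How high does it stand?

The calculation gives a barrier of 27.3 kcal/mol at B3LYP-D3(BJ)/def2-SVP in the gas phase, in electronic energy, above the minimum at the reactant end of the path. Next to it stands a barrier of 28.9 kcal/mol at ωB97M-V/def2-TZVP//B3LYP-D3(BJ)/def2-SVP in the gas phase, in electronic energy, above the minimum at the reactant end of the path.

How far have H6-C6 and H6-O2 changed there, counted in bond order?

At the transition state the two forming and breaking bonds stand, on average, at 55% of their change in bond order; under 40% counts as early and over 60% as late, so it is central; the per cent of the stretch measures something else, the place on the way.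

Back to H6-O2 and H6-C6 on the path. At 50% of the stretch of the path in which the bonds change, the electronic energy at B3LYP-D3(BJ)/def2-SVP in the gas phase is 27.0 kcal/mol above the minimum at the reactant end of the path, with H6-O2 at 1.18 Å (bond order 0.49), H6-C6 at 1.47 Å (0.36).

The path goes on beyond the point at 50% of that stretch: the energy there is still 13.1 kcal/mol above the minimum at the product end of the path. In the calculation the step carries a reaction energy of 13.9 kcal/mol at B3LYP-D3(BJ)/def2-SVP in the gas phase, in electronic energy, between the minima at the two ends of the path.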